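The forecaster had the two drawn molecules, the product, the list of bonds that change, and the question. It had no geometry, no energy and no bond order from any calculation.

What do the structures show? To name the reactants, partner A is `[CH2:7]=[N+:5]=[N-:9]`, which bears N5, C7 and N9, and partner B is `[CH2:6]=[C:2](C)N(C)C(C)=O`, which bears C2 and C6. In partner A the methylene carbon C7 is bonded to the central nitrogen N5, and N5 to the terminal nitrogen N9. In partner B the carbon C2 bears a methyl group and the amide nitrogen, while C6 is an unsubstituted methylene end. The whole change is `[CH2:7]=[N+:5]=[N-:9].CC(=O)N(C)[C:2](C)=[CH2:6]>>CC(=O)N(C)[C@@:2]1(C)[CH2:7][N:5]=[N:9][CH2:6]1`. C7-C2 forms and N9-C6 forms, so a ring closes, and the product `CC(=O)N(C)C1(C)CN=NC1` holds a ring of five atoms.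

Which end of the alkene did the forecast turn to? The forecaster reasoned that the lone pair of the amide nitrogen would push electron density toward C6. It reasoned that the terminal nitrogen would be the electrophilic end of the three-atom partner. The nitrogen-carbon contact was therefore expected to be the shorter and more developed of the two new bonds. The carbon-carbon contact was expected to stay long, because in the forecaster's view the approach to the substituted carbon would be the awkward one.

How high did it set the climb? The forecaster argued that the nitrogen substituent should help. It thought that the double substitution at one alkene carbon would add cost, and that joining two molecules would add an entropic penalty. From this it guessed a moderate free energy barrier.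

Where on the path did it put the saddle point? The forecaster reasoned that trading two pi bonds for two sigma bonds should release much energy. It expected an early transition state with both new bonds still long.

Now to the optimised saddle point, where the reacting atoms form a ring of five atoms. The carbon-carbon contact comes first: the geometry has C7-C2 at 2.27 Å at the transition state, against C7-C2 at 1.55 Å at the product end of the path. The blind forecast of 2.50 Å for C7-C2 at the transition state came out 0.23 Å too long.

The other contact is the one between the terminal nitrogen and the methylene end. Here the structure shows N9-C6 at 2.18 Å, and the ring once closed has N9-C6 at 1.48 Å at the product end of the path. On this distance, the blind forecast of 2.12 Å for N9-C6 at the transition state came out 0.06 Å too short, which counts as a hit.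

How far have the bonds come? A convention is needed for that: bond orders are Wiberg bond orders in the IAO basis and charges are IAO charges, at B3LYP-D3(BJ)/def2-SVP. By this count the bond order of C7-C2 at the transition state, 0.36, and that of N9-C6, 0.36, are about the same. In terms of progress, C7-C2 has covered 38% of the way to its product bond order at the transition state, and N9-C6 has covered 36% of the way to its product bond order. The bonds inside the partners have a bond order of 1.50 for C2-C6 and a bond order of 1.28 for C7-N5. As to the course of the path, the path runs in one stage, and along the path C7-C2 and N9-C6 change together. The blind forecast that the transition state would be early holds: this is an early transition state.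

What does it cost each partner to reach this shape? Energies need their convention too: energies are given in free energy (low modes after Grimme, 1 atm) at ωB97M-V/def2-TZVP//B3LYP-D3(BJ)/def2-SVP in the gas phase, unless something else is named, and a barrier is counted from the complex of the two partners. In the split of the electronic barrier, the 21.9 kcal/mol of electronic energy to distort partner A, the 12.7 kcal/mol of electronic energy to distort partner B and the electronic interaction energy of -15.3 kcal/mol between them add up to the barrier of 19.3 kcal/mol in electronic energy above the separated molecules at B3LYP-D3(BJ)/def2-SVP in the gas phase.

What lies at the far end of the path? For the closed ring the calculation gives a reaction energy in free energy (low modes after Grimme, 1 atm) between the minima at the two ends of the path at ωB97M-V/def2-TZVP//B3LYP-D3(BJ)/def2-SVP in the gas phase that comes to -19.8 kcal/mol.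

That leaves the height of the climb. The saddle point stands for a barrier in free energy (low modes after Grimme, 1 atm) above the complex of the two partners at ωB97M-V/def2-TZVP//B3LYP-D3(BJ)/def2-SVP in the gas phase that comes to 30.2 kcal/mol. The blind forecast of 19.0 kcal/mol for the barrier in free energy (low modes after Grimme, 1 atm) above the complex of the two partners at ωB97M-V/def2-TZVP//B3LYP-D3(BJ)/def2-SVP in the gas phase came out 11.2 kcal/mol too low.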